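Groups at the reacting atoms, read straight off the drawing `Cl[C:7]([CH:6]=[C:10]=[O:8])=[O:1].C[Si](C)(C)[C:5]#[CH:9]>>C[Si](C)(C)[c:5]1[o:1][c:7](Cl)[cH:6][c:10](=[O:8])[cH:9]1`: the trimethylsilyl group on C5, a hydrogen on C9, O1 and a chlorine on C7, and O8 on C10. As drawn, from left to right, this step is a [4+2] cycloaddition of an alpha-oxoketene with an alkyne to a 4H-pyran-4-one.

Left side, two molecules. `Cl[C:7]([CH:6]=[C:10]=[O:8])=[O:1]` is an open chain: C7 is an acid chloride carbon, double-bonded to O1 and carrying the chlorine, and it is joined through C6, which bears one hydrogen, to the ketene carbon C10, double-bonded to O8. `C[Si](C)(C)[C:5]#[CH:9]` is a terminal alkyne: C5 and C9 share a triple bond, and C9 is the end carbon. Right side, one molecule, `C[Si](C)(C)[c:5]1[o:1][c:7](Cl)[cH:6][c:10](=[O:8])[cH:9]1`, with a six-membered ring. Its ring runs O1, C7, C6, C10, C9, C5 and back to O1. Two bonds form, O1-C5 and C10-C9, and none breaks. O1-C7 drops to a single bond, C6-C10 drops to a single bond, and C7-C6 rises to a double bond. C5-C9, triple in the alkyne, is a double bond in the ring.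

Electronic energies in the gas phase are used throughout; each reaction energy is taken between the separate, relaxed molecules of the two sides; the geometries come from B3LYP-D3(BJ)/def2-SVP and stay the same at both levels. At B3LYP-D3(BJ)/def2-SVP this step's reaction energy is -44.6 kcal/mol; at B3LYP-D3(BJ)/def2-TZVP it is -37.3 kcal/mol: a shift of +7.3 kcal/mol. Within the class, over 277 counted steps, the shift has a median of +7.7 kcal/mol, eight of ten from +7.0 kcal/mol to +8.8 kcal/mol; this step, one of those counted, lies inside that span. Given a further step of the class, the estimate of the reaction energy at B3LYP-D3(BJ)/def2-TZVP is the value at B3LYP-D3(BJ)/def2-SVP plus 7.7 kcal/mol, allowing 1.1 kcal/mol (how far that span reaches from its median); what the margin covers is the shift's spread among the counted steps, not the error of either level. On this step: -44.6 kcal/mol plus 7.7 kcal/mol gives -36.9 kcal/mol; at B3LYP-D3(BJ)/def2-TZVP the calculation gives -37.3 kcal/mol, 0.4 kcal/mol away, inside the margin.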